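Which atoms change partners in this step, and what stands at each of them on the two sides?

Begin with the groups at the reacting atoms, as the drawing has them: `C[Si:4](C)(C)[C:6](c1cccc(Cl)c1)=[O:9]>>C[Si:4](C)(C)[O:9][C:6]c1cccc(Cl)c1`. The step drawn here, read from left to right, is a 1,2-shift of silicon from carbon to oxygen in an acylsilane.

Let us take the left side slowly. The molecule there is the acylsilane itself, and C6 is its carbonyl carbon, with a double bond to O9. The other two bonds of C6 go to Si4 and to a carbon of a phenyl ring. That ring carries one chlorine, meta to C6. Si4 carries three methyl groups, and its fourth bond is the one to C6. O9 has no partner other than C6.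

Now the right side. The molecule there is a carbene: C6 is drawn with two bonds only, one to the ring carbon and one to O9, and it carries no hydrogen and no formal charge. O9 is an ether oxygen between C6 and Si4.

Now compare the two drawings bond by bond. Si4-O9 is new on the right. Si4-C6 is gone. C6-O9 drops to a single bond.

One set of geometries, optimised at B3LYP-D3(BJ)/def2-SVP, serves both levels; reaction energies are differences between the reactant and the product, each at its lowest located minimum; electronic energies in the gas phase are used throughout. This step's reaction energy is 28.2 kcal/mol at B3LYP-D3(BJ)/def2-SVP and 24.7 kcal/mol at B3LYP-D3(BJ)/def2-TZVP; that is a shift of -3.5 kcal/mol. Within the class, over 105 counted steps, the median shift is -3.7 kcal/mol and eight of ten fall between -4.2 kcal/mol and -3.3 kcal/mol; this step is among those counted and lies inside that span. For a further step of this class, the estimate of the reaction energy at B3LYP-D3(BJ)/def2-TZVP is the value at B3LYP-D3(BJ)/def2-SVP less 3.7 kcal/mol, usually to within 0.5 kcal/mol (how far that span reaches from its median); the margin is on the shift between the two levels alone, not on how accurate either level is. Applied to this step, the rule turns 28.2 kcal/mol into 24.5 kcal/mol (less 3.7 kcal/mol); the calculation at B3LYP-D3(BJ)/def2-TZVP has 24.7 kcal/mol; the two values lie 0.2 kcal/mol apart, inside the margin.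

How often such an estimate holds was counted on some computed cases of the class; for further cases it may hold less often.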